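`C/[N+:7]([O-:1])=[CH:8]/C1CC1.CS(=O)(=O)[C:2]#[N:9]>>CS(=O)(=O)[C:2]1=[N:9][C@H:8](C2CC2)[N:7](C)[O:1]1`

`C/[N+:7]([O-:1])=[CH:8]/C#N.CS(=O)(=O)[C:2]#[N:9]>>CS(=O)(=O)[C:2]1=[N:9][C@@H:8](C#N)[N:7](C)[O:1]1`

One class holds both reactions shown: taken from left to right as drawn, either one is a 1,3-dipolar cycloaddition of a nitrone to a cyano group.

The single change between the two drawings is the group on C8: a cyclopropyl ring in the cyclopropyl member, a cyano group in the cyano member. On the left-hand side of each reaction stand two separate molecules. One is the nitrone, with a methyl group on N7, O1 attached to N7, and a double bond from N7 to C8; N7 carries a formal plus charge and O1 a formal minus charge. The other is methanesulfonyl cyanide, whose C2 is triply bonded to N9 and also bonded to the sulfur. On the right-hand side stands one molecule with a ring of five atoms: O1, C2, N9, C8 and N7. Two bonds are new there: C8-N9 forms and O1-C2 forms. C8-N7 drops to a single bond, and N9-C2 is drawn double on the right-hand side, where the left-hand side has it triple. The formal charges on N7 and O1 are gone. The changed group sits directly on C8, an atom whose bonds change: on the left-hand side at the carbon end of the nitrone's double bond, on the right-hand side on the ring carbon between N7 and N9.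

Neither kind of energy has structures of its own: structures and harmonic frequencies are those of B3LYP-D3(BJ)/def2-SVP; the reaction energies compared come from the single level B3LYP-D3(BJ)/def2-SVP, for the gas phase; for both members the reaction energy is taken between the separate, relaxed molecules of the two sides, right-hand side less left-hand side; reaction energies are ranked with their signs, the more negative being the lower, and not ranked at 1.0 kcal/mol or less apart; free energy is meant at 298.15 K, with each molecule as an ideal gas at 1 atm; where two molecules become one, the free motion of two is traded for vibration in one, and the entropy so lost puts the reaction energy in free energy above the electronic one. In electronic energy, -34.6 kcal/mol is computed as the reaction energy of the cyclopropyl member, -26.2 kcal/mol as that of the cyano member; the cyclopropyl member's reaction energy is the lower of the two, by 8.4 kcal/mol. The cyclopropyl member has a reaction energy of -17.3 kcal/mol in free energy, the cyano member one of -9.9 kcal/mol, so that the cyclopropyl member lies 7.4 kcal/mol lower. The difference, the cyano member's reaction energy less the cyclopropyl member's, is what a formal exchange would cost or give: the cyano member's reaction forwards together with the cyclopropyl member's backwards. Between electronic energy and free energy the shifts in reaction energy are +17.3 kcal/mol for the cyclopropyl member, +16.3 kcal/mol for the cyano member; the difference reads +8.4 kcal/mol in electronic energy and +7.4 kcal/mol in free energy and so changes by 1.0 kcal/mol. For this class the count runs over 48 pairs, which draw on 43 reactions: a reaction energy shifts by 16.5 kcal/mol in the median, a difference by 0.4 kcal/mol (sizes only); eight in ten differences change by 0.7 kcal/mol at most; a lower member is named in electronic energy in 27 pairs; in free energy that member stays lower in 26, gives way in none, and the call is too close in 1; this pair was itself counted. In the case of one more pair from this class, estimate the difference in free energy by the one in electronic energy; eight times out of ten the two lie within 0.7 kcal/mol; in 26 of the 27 ranked pairs the lower member stays the same; single reaction energies are shifted at least twice as much, 16.5 kcal/mol against 0.4 kcal/mol in the median; what is measured is the change of the kind of energy, not the error of the harmonic treatment. Carried over unchanged, this pair's difference would be off by 1.0 kcal/mol, outside the 0.7 kcal/mol allowed; the cyclopropyl member stays the lower member, in electronic energy and in free energy.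

How often such an estimate holds was counted on some computed cases of the class; for further cases it may hold less often.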